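`[CH:6]#[N+:9][CH2-:2].C/[CH:4]=[CH:8]/[N+](=O)[O-]`

Two bonds have to be made in this step: C6-C4 forms and C2-C8 forms. The reactants are `[CH:6]#[N+:9][CH2-:2]`, a chain of three atoms in which N9 bears a formal positive charge and the methylene end C2 a formal negative one, and `C/[CH:4]=[CH:8]/[N+](=O)[O-]`, an alkene whose C4 bears a methyl group and whose C8 bears a nitro group. C6 and C2 are the two ends of the three-atom chain, and C4 and C8 are the two alkene carbons, so joining end to end closes a ring. The product `C[C@H:4]1[CH:6]=[N:9][CH2:2][C@@H:8]1[N+](=O)[O-]` is a ring of five atoms. In it C4-C8 drops to a single bond, C6-N9 drops from a triple to a double bond, and the methyl and nitro groups stand on neighbouring ring carbons. The drawn structures say which atoms are joined. They are silent on the energy of the saddle point that lies between the two molecules and the ring. How high does that point lie? From which zero is the height counted? What does the number become when the same geometries are evaluated in another way, or placed in a surrounding medium? An answer needs a convention, and in what follows energies are given in electronic energy at ωB97M-V/def2-TZVP//B3LYP-D3(BJ)/def2-SVP in the gas phase, unless something else is named, and a barrier is counted from the separated molecules. Under this convention the calculation finds a barrier of 0.6 kcal/mol in electronic energy above the separated molecules at ωB97M-V/def2-TZVP//B3LYP-D3(BJ)/def2-SVP in the gas phase. One saddle point yields several such numbers: keeping the structures of the saddle point and of the minima on both sides as B3LYP-D3(BJ)/def2-SVP gave them, the barrier in electronic energy above the separated molecules in the gas phase is -2.4 kcal/mol at B3LYP-D3(BJ)/def2-SVP, -1.9 kcal/mol at M06-2X/6-311+G(d,p), -2.0 kcal/mol at PBE0-D3(BJ)/def2-TZVP, -0.2 kcal/mol at ωB97X-D/def2-SVP and 0.6 kcal/mol at ωB97M-V/def2-TZVP. Each can be set against the value that belongs to the geometry itself. In one case, going from B3LYP-D3(BJ)/def2-SVP to M06-2X/6-311+G(d,p)//B3LYP-D3(BJ)/def2-SVP, in electronic energy in the gas phase, moves the barrier, counted from the separated molecules, by 0.5 kcal/mol, which counts as about the same. In another, going from B3LYP-D3(BJ)/def2-SVP to PBE0-D3(BJ)/def2-TZVP//B3LYP-D3(BJ)/def2-SVP, in electronic energy in the gas phase, moves the barrier, counted from the separated molecules, by 0.4 kcal/mol, which counts as about the same. In the remaining case, going from B3LYP-D3(BJ)/def2-SVP to ωB97X-D/def2-SVP//B3LYP-D3(BJ)/def2-SVP, in electronic energy in the gas phase, raises the barrier, counted from the separated molecules, by 2.2 kcal/mol. The surroundings of the molecules come next, in four variants. To begin, going from the gas phase to a conductor-like polarizable continuum model of acetonitrile at B3LYP-D3(BJ)/def2-SVP, in electronic energy, moves the barrier, counted from the separated molecules, by 0.0 kcal/mol, which counts as about the same, and going from the gas phase to the SMD (solvation model based on density) continuum model of acetonitrile at B3LYP-D3(BJ)/def2-SVP, in electronic energy, moves the barrier, counted from the separated molecules, by 0.2 kcal/mol, which counts as about the same. Then going from the gas phase to a conductor-like polarizable continuum model of toluene at B3LYP-D3(BJ)/def2-SVP, in electronic energy, moves the barrier, counted from the separated molecules, by 0.0 kcal/mol, which counts as about the same, while going from the gas phase to the SMD (solvation model based on density) continuum model of toluene at B3LYP-D3(BJ)/def2-SVP, in electronic energy, moves the barrier, counted from the separated molecules, by 0.2 kcal/mol, which counts as about the same.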